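What can be read off the drawing alone? In `C/[N:8]=[C:4](C)/[CH:7]=[CH:1]\O` a chain of four atoms runs from N8 through C4 and C7 to C1. N8 carries a methyl group, C4 carries another, and C1 carries a hydroxyl group; C7 has only its hydrogen. N8 is drawn doubly bonded to C4, and C7 doubly bonded to C1. In the product `C[N:8]1[C@@H:1](O)[CH:7]=[C:4]1C` the two chain ends are joined, so a ring of four atoms has closed. C1-N8 forms. C1-C7 drops to a single bond, C4-C7 rises to a double bond, and C4-N8 drops to a single bond. No bond is drawn as broken outright.

What would one expect from that alone? The forecaster reasoned that the closure trades two chain double bonds for one ring double bond and one new single bond. It reasoned that bond making and the shift of the double bonds should go on in one motion, so that the path should show a single saddle with no intermediate. The forecaster held that the open chain should be the more stable side, since the hydroxyl oxygen would conjugate with the chain only in the reactant. It expected the chain ends to come near bonding distance at the saddle, so that the transition state should look like the ring. The forecaster thought the cost of the small ring and of the lost conjugation would have to be paid ahead of any return from the new bond, and it guessed the barrier on that ground.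

Two conventions have to be fixed: energies are given in electronic energy at B3LYP-D3(BJ)/def2-SVP in the gas phase, unless something else is named, and a barrier is counted from the minimum at the reactant end of the path; and bond orders are Wiberg bond orders in the IAO basis.

Where do the chain ends stand on the reactant side of the summit? The calculation gives that at 23% of the stretch of the path in which the bonds change the electronic energy at B3LYP-D3(BJ)/def2-SVP in the gas phase is 57.0 kcal/mol above the minimum at the reactant end of the path, with C1-N8 at 2.25 Å (bond order 0.26). Where is the summit itself? By the calculation, the transition state comes at 39% of the stretch of the path in which the bonds change. On its character: the blind forecast that the transition state would be late does not hold: judged by how far the bond changes have come, the transition state is central.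

How high is that summit? The calculation gives a barrier of 59.6 kcal/mol in electronic energy above the minimum at the reactant end of the path at B3LYP-D3(BJ)/def2-SVP in the gas phase. A second level on the same geometry gives a barrier of 57.0 kcal/mol in electronic energy above the minimum at the reactant end of the path at ωB97M-V/def2-TZVP//B3LYP-D3(BJ)/def2-SVP in the gas phase. On the height, the blind forecast of 38.0 kcal/mol for the barrier in electronic energy above the minimum at the reactant end of the path at B3LYP-D3(BJ)/def2-SVP in the gas phase came out 21.6 kcal/mol too low.

What does the new bond look like on the product side of the summit? The calculation gives that at 72% of the stretch of the path in which the bonds change the electronic energy at B3LYP-D3(BJ)/def2-SVP in the gas phase is 50.3 kcal/mol above the minimum at the reactant end of the path, with C1-N8 at 1.84 Å (bond order 0.71). Does anything interrupt the way across? On that question, the blind forecast that the path would run in one stage holds: the path runs in one stage.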